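What bonds change in the step `C[N:5](O)[C:8](=[O:2])[CH:1](O)CO>>[O+:2]#[C-:8].C[N:5](O)[CH:1](O)CO`, and what is its barrier? C1-N5 has to form, C1-C8 and N5-C8 have to break, and C8-O2 rises to a triple bond. Steps of two public data sets, computed anew, with the same pattern of forming, breaking and order-changing bonds between the same elements make up its class.

The reactant `C[N:5](O)[C:8](=[O:2])[CH:1](O)CO` is a hydroxamic acid built on a three-carbon chain. C8 is its carbonyl carbon: it carries O2 by a double bond and has two single bonds, one to N5 and one to C1. N5 is the amide nitrogen; beyond C8 it bears a methyl group and a hydroxy group. C1 is the carbon next to the carbonyl; beyond C8 it bears one hydrogen, a hydroxy group and a hydroxymethyl group. O2 is bonded to C8 alone. The reactant is one open-chain molecule with no formal charge, and the step ends with two molecules. C8 and O2 come away as carbon monoxide, `[C-:8]#[O+:2]`, drawn with a triple bond, a formal minus charge on C8 and a formal plus charge on O2. The other product, `C[N:5](O)[CH:1](O)CO`, holds the new bond C1-N5: C1 now bears N5 where it bore C8, and N5 now bears C1 where it bore C8. The methyl group, the two hydroxy groups beside the reacting atoms and the hydroxymethyl group stand in the drawn product as they stood in the reactant. At the saddle point three of the four labelled atoms, C1, N5 and C8, form a ring, and C8-O2 lies outside it.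

Geometries from B3LYP-D3(BJ)/def2-SVP; on them electronic energies in the gas phase, barriers from the minimum at the reactant end of the path. At B3LYP/def2-SVP this step's barrier is 82.9 kcal/mol, at B3LYP-D3(BJ)/def2-SVP 81.4 kcal/mol: a move by -1.5 kcal/mol. In its class, 58 steps computed alike, the same change comes to -0.6 kcal/mol in the median and to between -1.3 kcal/mol and -0.1 kcal/mol in eight of ten: this step lies under the lower end of that span. Add the class's median to a barrier at B3LYP/def2-SVP: in eight of ten or more of these steps the sum lay within 0.7 kcal/mol of the barrier at B3LYP-D3(BJ)/def2-SVP; on a next step of the class allow for as much. On this step itself 82.9 kcal/mol with the median added gives 82.3 kcal/mol, 0.9 kcal/mol from the 81.4 kcal/mol at B3LYP-D3(BJ)/def2-SVP: outside that allowance; with nothing added the two barriers lie 1.5 kcal/mol apart; this step is itself among the 58 steps counted.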